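Which bonds have to be made and which broken in `c1coc(/[CH:9]=[CH:3]/[CH:8]=[CH2:6])c1.c1coc(C[CH:4]=[O:5])n1>>c1coc([C@@H:9]2[CH:3]=[CH:8][CH2:6][C@@H:4](Cc3ncco3)[O:5]2)c1`? Let us put the labels on the board and read them slowly. Two bonds form, C6-C4 and C9-O5, and they close a six-membered ring through C9, C3, C8, C6, C4 and O5. No bond is lost altogether. C4-O5 drops to a single bond, C3-C9 drops to a single bond, C6-C8 drops to a single bond, and C8-C3 rises to a double bond. In the product we find the furan ring on C9 and the oxazole ring, through its methylene group, on C4.

As drawn, from left to right, this step is a hetero-Diels-Alder reaction of a diene with a heterodienophile.

We locate the saddle point of this step at B3LYP-D3(BJ)/def2-SVP, and the minima on both sides are optimised at that level as well. At the saddle point the reacting atoms form a ring of six atoms, and the shape is exo. Each other level that we bring in is a single point on those structures. So we have three questions for the board. What barrier does each level give for this one saddle point? What does each give for the whole step? How large is the shift from the geometry's own level to each of the others?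

Energies are given in electronic energy at B3LYP-D3(BJ)/def2-SVP in the gas phase and a barrier is counted from the separated molecules, unless something else is named. We start with the level of the geometry, where the calculation arrives at a barrier of 18.2 kcal/mol in electronic energy above the separated molecules at B3LYP-D3(BJ)/def2-SVP in the gas phase. Our next single point brings a barrier of 22.9 kcal/mol in electronic energy above the separated molecules at M06-2X/6-311+G(d,p)//B3LYP-D3(BJ)/def2-SVP in the gas phase. The remaining single point brings a barrier of 21.6 kcal/mol in electronic energy above the separated molecules at ωB97X-D/def2-SVP//B3LYP-D3(BJ)/def2-SVP in the gas phase.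

Now we turn from the saddle point to the two ends of the step, the reactants and the product. The level of the geometry gives a reaction energy that comes to -21.7 kcal/mol in electronic energy between the separate, relaxed molecules of the two sides at B3LYP-D3(BJ)/def2-SVP in the gas phase. Next on the board we write a reaction energy that comes to -25.8 kcal/mol in electronic energy between the separate, relaxed molecules of the two sides at M06-2X/6-311+G(d,p)//B3LYP-D3(BJ)/def2-SVP in the gas phase. Beneath it goes a reaction energy that comes to -29.4 kcal/mol in electronic energy between the separate, relaxed molecules of the two sides at ωB97X-D/def2-SVP//B3LYP-D3(BJ)/def2-SVP in the gas phase.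

That leaves the shifts in the barrier, and we take the levels in the same order. In electronic energy in the gas phase, the change from B3LYP-D3(BJ)/def2-SVP to M06-2X/6-311+G(d,p)//B3LYP-D3(BJ)/def2-SVP raises the barrier, counted from the separated molecules, by 4.7 kcal/mol. In electronic energy in the gas phase, the change from B3LYP-D3(BJ)/def2-SVP to ωB97X-D/def2-SVP//B3LYP-D3(BJ)/def2-SVP raises the barrier, counted from the separated molecules, by 3.4 kcal/mol.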